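The reaction `CC(=O)OC[C:7]#[C:5][CH2:2][O:8][S:1]C>>CC(=O)OC[C:7]([S@:1](C)=[O:8])=[C:5]=[CH2:2]` asks for one bond to be made and one to be broken: C7-S1 forms and C2-O8 breaks.

As drawn, from left to right, this step is a [2,3]-sigmatropic rearrangement of a propargylic sulfenate to an allenyl sulfoxide.

What is the molecule on the left? It is an open chain. A methyl group sits on S1, S1 is bonded to O8, and O8 is bonded to the methylene carbon C2. C2 is attached to C5, and C5 is joined by a triple bond to C7. C7 carries the other arm of the chain, a methylene group bearing an acetate ester.

What stands on the right? C7, C5 and C2 form an allene, with C2 as its terminal methylene end. C7 holds S1 and the methylene group with the acetate ester. S1 bears the methyl group, O8 and C7, and it is drawn as a stereocentre of one defined configuration.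

Which other bonds differ between the two drawings? C7-C5 is a triple bond on the left and a double bond on the right. C5-C2 rises to a double bond. O8-S1 rises to a double bond, which leaves O8 bonded to S1 alone.

Which atoms take part? S1, O8, C2, C5 and C7 are the reacting atoms, and at the transition state they form a ring of five atoms.

Both levels are run on one set of geometries, from B3LYP-D3(BJ)/def2-SVP; all energies are electronic energies in the gas phase; a reaction energy is the difference between the reactant and the product, each at its lowest located minimum.

This step's reaction energy is 4.2 kcal/mol at B3LYP-D3(BJ)/def2-SVP and -4.3 kcal/mol at ωB97M-V/def2-TZVP; that is a shift of -8.5 kcal/mol; the reaction energy's sign turns between the two levels.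

For this class (138 counted steps), the median shift is -7.8 kcal/mol, with eight of ten between -9.1 kcal/mol and -6.7 kcal/mol; this step is not among those counted; it lies inside that span.

On a further step of the class, its reaction energy at B3LYP-D3(BJ)/def2-SVP less 7.8 kcal/mol stands for the one at ωB97M-V/def2-TZVP, give or take 1.3 kcal/mol, that span's farthest reach from its median; the margin tells how well the one level can stand in for the other in this class, not how accurate either is.

For this step the rule yields 4.2 kcal/mol less 7.8 kcal/mol, that is -3.6 kcal/mol; the calculation at ωB97M-V/def2-TZVP has -4.3 kcal/mol, 0.7 kcal/mol away, inside the margin; if the 7.8 kcal/mol is left out, the gap comes to 8.5 kcal/mol.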